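I start with the drawing: `C[Se@@:3]([CH2:7][C:2](c1ccc(F)cc1)=[CH2:4])=[O:9]>>C[Se:3][O:9][CH2:4][C:2](c1ccc(F)cc1)=[CH2:7]`. On the left, Se3 carries a methyl group, the oxygen O9 and the methylene C7. C7 is bonded to C2. C2 carries the fluorophenyl ring and is drawn double to the methylene end C4. On the right, O9 sits on C4, and Se3 keeps its methyl group and O9. So C4-O9 forms and C7-Se3 breaks. C2-C7 rises to a double bond, and C4-C2 drops to a single bond. Se3-O9 drops to a single bond. Five atoms make up the ring at the transition state: Se3, O9, C4, C2 and C7.

The step drawn here, read from left to right, is a [2,3]-sigmatropic rearrangement of an allylic sulfoxide or selenoxide (the Mislow-Evans type).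

What would I read from this without numbers? The forecaster reasoned that the oxygen stood close to C4 and that little reorganization would be needed. It reasoned that the step should go easily. The forecaster argued that trading a weak carbon-selenium bond for a strong carbon-oxygen bond should pay. It thought the loss in the selenium-oxygen bond would temper that gain. The reaction should still lie downhill.

Now I need an energy. The level is ωB97M-V/def2-TZVP//B3LYP-D3(BJ)/def2-SVP in the gas phase and the energies are given in electronic energy, unless something else is named; a barrier is counted from the reactant at its lowest located minimum.

The calculation gives a barrier in electronic energy above the reactant at its lowest located minimum at ωB97M-V/def2-TZVP//B3LYP-D3(BJ)/def2-SVP in the gas phase that comes to 16.3 kcal/mol. The blind forecast of 15.0 kcal/mol for the barrier in electronic energy above the reactant at its lowest located minimum at ωB97M-V/def2-TZVP//B3LYP-D3(BJ)/def2-SVP in the gas phase lies 1.3 kcal/mol under the calculated value and counts as a hit.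

Now the starting point of the count. A second start gives a barrier in electronic energy above the minimum at the reactant end of the path at ωB97M-V/def2-TZVP//B3LYP-D3(BJ)/def2-SVP in the gas phase that comes to 15.6 kcal/mol.

I turn to the level of theory and keep the geometries. On the geometries optimised at B3LYP-D3(BJ)/def2-SVP, the saddle point's and those of the minima on both sides, the barrier in electronic energy above the reactant at its lowest located minimum in the gas phase comes to 8.5 kcal/mol at B3LYP-D3(BJ)/def2-SVP, 13.8 kcal/mol at PBE0-D3(BJ)/def2-TZVP, 14.5 kcal/mol at ωB97X-D/def2-SVP, 17.5 kcal/mol at ωB97X-D/def2-TZVP and 16.3 kcal/mol at ωB97M-V/def2-TZVP. I take each against the geometry's own level. To begin, in electronic energy in the gas phase, the change from B3LYP-D3(BJ)/def2-SVP to PBE0-D3(BJ)/def2-TZVP//B3LYP-D3(BJ)/def2-SVP raises the barrier, counted from the reactant at its lowest located minimum, by 5.3 kcal/mol. Next, in electronic energy in the gas phase, the change from B3LYP-D3(BJ)/def2-SVP to ωB97X-D/def2-SVP//B3LYP-D3(BJ)/def2-SVP raises the barrier, counted from the reactant at its lowest located minimum, by 6.0 kcal/mol. Then, in electronic energy in the gas phase, the change from B3LYP-D3(BJ)/def2-SVP to ωB97X-D/def2-TZVP//B3LYP-D3(BJ)/def2-SVP raises the barrier, counted from the reactant at its lowest located minimum, by 9.0 kcal/mol.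

Solvent comes last, and I begin with acetonitrile: going from the gas phase to a conductor-like polarizable continuum model of acetonitrile at B3LYP-D3(BJ)/def2-SVP, in electronic energy, raises the barrier, counted from the reactant at its lowest located minimum, by 3.4 kcal/mol. Then, going from the gas phase to the SMD (solvation model based on density) continuum model of acetonitrile at B3LYP-D3(BJ)/def2-SVP, in electronic energy, raises the barrier, counted from the reactant at its lowest located minimum, by 3.7 kcal/mol. On to toluene: going from the gas phase to a conductor-like polarizable continuum model of toluene at B3LYP-D3(BJ)/def2-SVP, in electronic energy, raises the barrier, counted from the reactant at its lowest located minimum, by 1.7 kcal/mol. Also, going from the gas phase to the SMD (solvation model based on density) continuum model of toluene at B3LYP-D3(BJ)/def2-SVP, in electronic energy, raises the barrier, counted from the reactant at its lowest located minimum, by 1.7 kcal/mol.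

Where does the step lead? The path ends with a -15.5 kcal/mol reaction energy in electronic energy between the minima at the two ends of the path at ωB97M-V/def2-TZVP//B3LYP-D3(BJ)/def2-SVP in the gas phase. I also note a -19.8 kcal/mol reaction energy in electronic energy between the minima at the two ends of the path at B3LYP-D3(BJ)/def2-SVP in the gas phase. The calculation adds a -14.8 kcal/mol reaction energy in electronic energy between the separate, relaxed molecules of the two sides at ωB97M-V/def2-TZVP//B3LYP-D3(BJ)/def2-SVP in the gas phase. The blind forecast of -18.0 kcal/mol for the reaction energy in electronic energy between the separate, relaxed molecules of the two sides at ωB97M-V/def2-TZVP//B3LYP-D3(BJ)/def2-SVP in the gas phase lies 3.2 kcal/mol under the calculated value.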